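What can I say about this barrier before anything is computed for this molecule? I begin with the drawings and nothing else.

The reactant is `C[c:8]1o[c:5](O)[cH:6][c:2]1C`. It is one ring of five atoms: four carbons and one oxygen. C5 carries the hydroxyl group. C8 carries a methyl group, and so does C2. C6 carries a hydrogen. The ring oxygen sits between C5 and C8.

The product is `C[C@@:8]12O[C@:5]1(O)[CH:6]=[C:2]2C`. Here C5 and C8 are joined directly. The oxygen still bridges them, so a ring of three atoms has appeared: C5, C8 and the oxygen. The four carbons now make a ring of their own, and the two rings meet at the new bond.

Now I go through the bonds one at a time. C5-C8 forms. C5-C6 drops to a single bond. C2-C6 rises to a double bond. C8-C2 drops to a single bond. Nothing breaks. One molecule goes in and one comes out.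

Now I need energies, and a convention for them: unless something else is named, an energy here is an electronic energy at ωB97M-V/def2-TZVP on geometries from B3LYP-D3(BJ)/def2-SVP in the gas phase, and a barrier is counted from the minimum at the reactant end of the path. How high is the climb for this molecule itself? The calculation finds a barrier of 88.9 kcal/mol in electronic energy above the minimum at the reactant end of the path at ωB97M-V/def2-TZVP//B3LYP-D3(BJ)/def2-SVP in the gas phase. Where does the path end? It ends with a reaction energy of 62.4 kcal/mol in electronic energy between the minima at the two ends of the path at ωB97M-V/def2-TZVP//B3LYP-D3(BJ)/def2-SVP in the gas phase. Where on the path does the saddle point lie? According to the computed path, the transition state is early.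

Back to my opening question. I set that result aside and look for relatives. What makes them relatives, and how many are there?

The members of the class share this much: C5-C8 forms, and C5-C6 and C2-C6 and C8-C2 change their bond order, from one reactant molecule, in the RGD1 data set, computed anew at B3LYP-D3(BJ)/def2-SVP. Nothing else is shared by rule. The numbers of the class are counted over the 39 reactions of this class from the RGD1 data set that we have computed anew, each with a path of our own that joins its two ends.

My anchor comes from those relatives, which have a median barrier of the class of 86.2 kcal/mol in electronic energy above the minimum at the reactant end of the path. How wide is the spread around it? At one end stands a 10th-percentile barrier of the class of 75.5 kcal/mol. At the other end stands a 90th-percentile barrier of the class of 91.3 kcal/mol.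

What does the card say for my molecule when my molecule is kept out of the count? In the comparison, the class card's estimate of 86.1 kcal/mol for the barrier in electronic energy above the minimum at the reactant end of the path at ωB97M-V/def2-TZVP//B3LYP-D3(BJ)/def2-SVP in the gas phase, made without this reaction, came out 2.8 kcal/mol too low. How good is this kind of estimate across the set? The leave-out test yields a mean absolute error of 5.7 kcal/mol for the card's own estimate of the barrier in electronic energy (the median of the other members), each member left out in turn. The same test adds a count: for 23% of the members the left-out estimate lies within two kcal/mol of the calculated barrier.

The lengths remain. There is one forming bond to ask about. How closely have its two carbons approached at the saddle points of the relatives? Those saddle points have a median C5-C8 length of 1.86 Å at the transition states of the class and a 10th-percentile C5-C8 length of 1.82 Å. My own optimised saddle point has C5-C8 measuring 1.84 Å at the transition state. As for the length taken from the card, the class card's estimate of 1.86 Å for C5-C8 at the transition state, made without this reaction, came out 0.02 Å too long.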